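Take the reaction as drawn, `COC(OC)[CH2:8][OH:4].C[C:1](C(F)(F)F)=[O:3]>>COC(OC)[CH:8]=[O:4].C[C@H:1](C(F)(F)F)[OH:3]`, and begin with what sits at the reacting atoms. On the left you have two molecules. In `COC([CH2:8][OH:4])OC`, C8 carries O4, H8, one further hydrogen and a neighbouring carbon, and that neighbour holds two methoxy groups and a hydrogen of its own. O4 carries H4, so this molecule is a primary alcohol. And `C[C:1](=[O:3])C(F)(F)F`? It is a ketone: C1 is doubly bonded to O3, and its two other substituents are a methyl group and a trifluoromethyl group. Nothing else stands in the scheme: two molecules on the left, two on the right.

As drawn, from left to right, this step is an uncatalysed transfer of two hydrogens from an alcohol to a carbonyl group.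

Which hydrogen goes where? H8 leaves C8 and lands on C1, carbon to carbon. H4 leaves O4 and lands on O3, oxygen to oxygen. Now count the bonds, and you will find two forming and two breaking. H8-C1 forms, and H4-O3 forms. H8-C8 breaks, and O4-H4 breaks. What of the two carbon-oxygen bonds? C8-O4 rises to a double bond, and C1-O3 drops to a single bond.

What do you hold on the right? `COC([CH:8]=[O:4])OC` is an aldehyde: C8 is doubly bonded to O4, and it keeps its further hydrogen and its neighbouring carbon. `C[C@@H:1]([OH:3])C(F)(F)F` is a secondary alcohol: C1 carries the former H8, O3 with the former H4 on it, the methyl group and the trifluoromethyl group. Those are four different substituents, so C1 is a stereocentre in this product, and it is drawn with one definite configuration.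

What stays untouched from left to right? The two methoxy groups and the carbon that holds them stay as they are, next to C8 on both sides of the arrow. The methyl group and the trifluoromethyl group stay on C1 on both sides as well. None of their bonds stands among the bonds that change. You have now read everything that the structures offer: six atoms, C8, O4, H8, H4, C1 and O3, carry the whole of the change.

How far a bond has come means the share that it has made of its change in Wiberg bond order between the path's two ends; energies are electronic, at B3LYP-D3(BJ)/def2-SVP, in the gas phase, counted from the complex of the two partners. This step's barrier is 30.7 kcal/mol and its reaction energy +0.2 kcal/mol. The saddle point in numbers: H8-C1 1.35 Å (bond order 0.45), H4-O3 1.20 Å (bond order 0.42), H8-C8 1.35 Å (bond order 0.46) and O4-H4 1.18 Å (bond order 0.45). 50%: so far, on the mean, the four forming and breaking bonds have come at the saddle point; over 40 steps of the class, computed alike, the median is 51%, and the middle eight tenths run from 47% to 54%: this step lies inside that span. Halved at the median of their reaction energies, +5.8 kcal/mol, these steps show a median of 50% at the saddle points of the less uphill half and of 53% in the other half: in this class the bonds have come less far at the saddle points of the less uphill steps; this step is of the less uphill half. Its class beside two others computed alike, in the order of their median reaction energies; each gives that median and the median of how far the bonds have come at the saddle points: 228 steps of the kind a 1,3-dipolar cycloaddition of a nitrone to an alkyne: -43.2 kcal/mol, 31%; 167 steps of the kind a loss of carbon dioxide from a beta-lactone ([2+2] cycloreversion to an alkene): -14.9 kcal/mol, 59%; this step's own class, 40 steps: +5.8 kcal/mol, 51%. A next step of this step's class has 4 points to allow for around the class's median: eight of ten or more of its steps keep within that; less far the less uphill that next step is.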